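How far along its path does the saddle point of this step lie, and where does that place the step among others of its class?

At the reactant end of the path, before any bond has started to change, there are two separate molecules. The reaction as drawn is `C/[N+:3]([CH2-:5])=[CH:2]/C#N.C[C:6](C=O)=[CH2:1]>>C[N:3]1[CH2:5][C@:6](C)(C=O)[CH2:1][C@H:2]1C#N`. The step drawn here, read from left to right, is a 1,3-dipolar cycloaddition of an azomethine ylide to an alkene.

The azomethine ylide is `[CH2-:5]/[N+:3](C)=[CH:2]\C#N`. Its reacting chain has three atoms: C5, N3 and C2. N3 stands in the middle, carries the formal positive charge and bears a methyl group. It is joined to C5 by a single bond and to C2 by a double bond. C5 is a methylene end with the formal negative charge. C2 bears one hydrogen and a cyano group. The alkene is `[CH2:1]=[C:6](C)C=O`. Its two reacting atoms are C1 and C6, joined by a double bond. C1 is a plain methylene end. C6 bears a methyl group and a formyl group, so this alkene carbon has no hydrogen on it.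

Now the changes between the two ends of the path. Two bonds form in this step. C2-C1 forms between the cyano-bearing end of the ylide and the methylene end of the alkene. C5-C6 forms between the methylene end of the ylide and the alkene carbon that bears the methyl and formyl groups. C1-C6 drops to a single bond, and so does C2-N3. The transition state is endo in shape, with the formyl group s-trans to the reacting C1-C6 double bond.

The product is `C[N:3]1[CH2:5][C@:6](C)(C=O)[CH2:1][C@H:2]1C#N`. It holds a five-membered ring with one nitrogen atom. Going round that ring, the atoms run N3, C5, C6, C1, C2 and back to N3. N3 is neutral in the product and keeps its methyl group. C5 and C1 are methylene groups of the ring. C6 keeps its methyl and formyl groups and has four carbon neighbours. C2 keeps its hydrogen and its cyano group. Both C6 and C2 are drawn as stereocentres.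

At B3LYP-D3(BJ)/def2-SVP in the gas phase: electronic energies, counted from the complex of the two partners; a bond's progress is the share made of its change in Wiberg bond order between the path's two ends. The barrier comes to 3.7 kcal/mol, the reaction energy to -39.3 kcal/mol. The saddle point in numbers: C2-C1 2.29 Å (bond order 0.33) and C5-C6 2.50 Å (bond order 0.21). 25%: so far, on the mean, the two forming bonds have come at the saddle point; over 258 steps of the class, computed alike, the median is 27%, and the middle eight tenths run from 20% to 30%: this step lies inside that span. Of these steps the half with a reaction energy of -43.0 kcal/mol or under has its saddle points at a median of 26%, the other half at 27%: within a point of each other: in this class the two halves do not part; this step is of the less downhill half. Three classes computed alike, in the order of their median reaction energies, each with that median and with the median of how far the bonds have come at its saddle points: this step's own class, 258 steps: -43.0 kcal/mol, 27%; 162 steps of the kind a [3,3]-sigmatropic rearrangement of an allylic cyanate or thiocyanate to an isocyanate or isothiocyanate: -29.8 kcal/mol, 38%; 632 steps of the kind an electrocyclic ring opening of a cyclobutenone to a vinylketene: -1.5 kcal/mol, 59%. In this step's class the bonds have come within 7 points of the class's median in eight of ten or more of the steps: so much to allow for on a next step of the class. For steps of this kind the more reliable ωB97M-V/def2-TZVP puts the reaction energy about 9 kcal/mol lower than B3LYP-D3(BJ)/def2-SVP does, which would make it about -48 kcal/mol for this step. At ωB97M-V/def2-TZVP the median reaction energy for this step's class would be about -52 kcal/mol in place of -43.0 kcal/mol.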